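In `C[C@H:4]1[O:6][CH:7]=[C:8]1Br>>C/[CH:4]=[C:8](\Br)[CH:7]=[O:6]`, O6-C4 has to break. Three further bonds change in the drawing: O6-C7 rises to a double bond, C8-C4 rises to a double bond, and C7-C8 drops to a single bond. The drawn reactant is a four-membered ring. A methyl group and a hydrogen sit on C4, the stereocentre; bromine sits on C8, and C7 carries one hydrogen. The step drawn here, read from left to right, is a four-electron ring opening of a 2H-oxete.

Throughout, by bond order is meant the Wiberg bond order in the IAO basis, by charge the IAO charge, at B3LYP-D3(BJ)/def2-SVP. How long has O6-C4 grown by the saddle point, and how far have the other three bonds moved with it? Does the oxygen pick up charge as it lets go of C4? Where between reactant and product does the saddle point lie?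

Start with the bond that breaks. The calculation takes it from O6-C4 at 1.48 Å at the reactant end of the path to O6-C4 at 1.99 Å at the transition state. O6-C4 has made 46% of its change in bond order, and the bond stands at an O6-C4 bond order of 0.51. The other three carry an O6-C7 bond order of 1.37, a C8-C4 bond order of 1.22 and a C7-C8 bond order of 1.50.

Now the oxygen and its old partner. The computed structures assign a charge of -0.37 e on O6 at the reactant end of the path and a charge of -0.41 e on O6 at the transition state. Beside those stand a charge of 0.12 e on C4 at the reactant end of the path and a charge of 0.11 e on C4 at the transition state.

As for the place on the path, the saddle point is central, and along the path the bonds change in one stage.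

How high is the climb, and how much does the figure depend on the method? What follows is electronic energy at ωB97M-V/def2-TZVP on geometries from B3LYP-D3(BJ)/def2-SVP in the gas phase wherever nothing else is named, with each barrier counted from the reactant at its lowest located minimum. With the saddle point and the minima on both sides kept as optimised at B3LYP-D3(BJ)/def2-SVP, the barrier in electronic energy above the reactant at its lowest located minimum in the gas phase comes to 22.9 kcal/mol at B3LYP-D3(BJ)/def2-SVP, 22.7 kcal/mol at B3LYP/6-31G(d), 22.3 kcal/mol at B3LYP-D3(BJ)/6-31G(d), 28.8 kcal/mol at M06-2X/def2-TZVP and 26.0 kcal/mol at ωB97M-V/def2-TZVP.

And where does the step end? The two sides are separated by a reaction energy in electronic energy between the separate, relaxed molecules of the two sides at ωB97M-V/def2-TZVP//B3LYP-D3(BJ)/def2-SVP in the gas phase that comes to -26.2 kcal/mol.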